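The bonds to be made and broken stand in `C[S@:3](=[O:9])[CH2:8][CH2:2]c1ccc(OC(F)(F)F)cc1>>C[S:3][OH:9].FC(F)(F)Oc1ccc([CH:2]=[CH2:8])cc1`: H2-O9 forms, H2-C2 breaks and C8-S3 breaks. In the reactant, S3 carries a methyl group, O9 and C8, and C8 is a methylene carbon joined to C2, which bears the benzene ring with its trifluoromethoxy group. C2-C8 rises to a double bond in the alkene `[CH2:8]=[CH:2]c1ccc(OC(F)(F)F)cc1`, while S3-O9 drops to a single bond and S3 stays bonded to its methyl group in `C[S:3][OH:9]`, where O9 carries the former H2.

The step drawn here, read from left to right, is a sulfoxide syn elimination.

At which level was this saddle point found? The saddle point and the minima on both sides were optimised at B3LYP-D3(BJ)/def2-SVP in the gas phase, and every other level is a single point on those geometries. That leaves the open questions: what barrier does each level give, what reaction energy, and how far does each barrier lie from the one at the geometry's own level?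

How high is the barrier at the geometry's own level? Unless something else is named, an energy here is an electronic energy at B3LYP-D3(BJ)/def2-SVP in the gas phase, and a barrier is counted from the reactant at its lowest located minimum. For the step as drawn, the calculation gives a barrier of 23.7 kcal/mol in electronic energy above the reactant at its lowest located minimum at B3LYP-D3(BJ)/def2-SVP in the gas phase. The step as a whole comes with a 10.9 kcal/mol reaction energy in electronic energy between the separate, relaxed molecules of the two sides at B3LYP-D3(BJ)/def2-SVP in the gas phase.

What does the next level give on these geometries? The step has a barrier of 23.3 kcal/mol in electronic energy above the reactant at its lowest located minimum at B3LYP/def2-SVP//B3LYP-D3(BJ)/def2-SVP in the gas phase. The whole step comes out with a 3.9 kcal/mol reaction energy in electronic energy between the separate, relaxed molecules of the two sides at B3LYP/def2-SVP//B3LYP-D3(BJ)/def2-SVP in the gas phase. And the shift? In electronic energy in the gas phase, the change from B3LYP-D3(BJ)/def2-SVP to B3LYP/def2-SVP//B3LYP-D3(BJ)/def2-SVP moves the barrier, counted from the reactant at its lowest located minimum, by 0.4 kcal/mol, which counts as about the same.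

Another level uses the same basis set. What barrier belongs to it? On the same geometries, the calculation returns a barrier of 27.9 kcal/mol in electronic energy above the reactant at its lowest located minimum at ωB97X-D/def2-SVP//B3LYP-D3(BJ)/def2-SVP in the gas phase. For the whole step there is an 11.7 kcal/mol reaction energy in electronic energy between the separate, relaxed molecules of the two sides at ωB97X-D/def2-SVP//B3LYP-D3(BJ)/def2-SVP in the gas phase. In electronic energy in the gas phase, the change from B3LYP-D3(BJ)/def2-SVP to ωB97X-D/def2-SVP//B3LYP-D3(BJ)/def2-SVP raises the barrier, counted from the reactant at its lowest located minimum, by 4.2 kcal/mol.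

Two levels remain, each with a basis set of its own. What does the next one make of this saddle point? On those geometries, the calculation yields a barrier of 29.1 kcal/mol in electronic energy above the reactant at its lowest located minimum at M06-2X/6-311+G(d,p)//B3LYP-D3(BJ)/def2-SVP in the gas phase. The two sides of the step stand at a 9.2 kcal/mol reaction energy in electronic energy between the separate, relaxed molecules of the two sides at M06-2X/6-311+G(d,p)//B3LYP-D3(BJ)/def2-SVP in the gas phase. In electronic energy in the gas phase, the change from B3LYP-D3(BJ)/def2-SVP to M06-2X/6-311+G(d,p)//B3LYP-D3(BJ)/def2-SVP raises the barrier, counted from the reactant at its lowest located minimum, by 5.4 kcal/mol.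

One level is still open. What does it give for the same step? On the same geometries, the calculation arrives at a barrier of 34.8 kcal/mol in electronic energy above the reactant at its lowest located minimum at ωB97M-V/def2-TZVP//B3LYP-D3(BJ)/def2-SVP in the gas phase. The step as a whole carries an 18.1 kcal/mol reaction energy in electronic energy between the separate, relaxed molecules of the two sides at ωB97M-V/def2-TZVP//B3LYP-D3(BJ)/def2-SVP in the gas phase. In electronic energy in the gas phase, the change from B3LYP-D3(BJ)/def2-SVP to ωB97M-V/def2-TZVP//B3LYP-D3(BJ)/def2-SVP raises the barrier, counted from the reactant at its lowest located minimum, by 11.1 kcal/mol.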